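Notes on one azide and one alkyne, for later. Start at the reactant end, where nothing has changed yet and there are two partners. One is the aryl azide `N#Cc1cccc([N:2]=[N+:9]=[N-:8])c1`. Its chain of three nitrogens runs N2, N9, N8: N2 carries the benzene ring, N9 is the central atom with the formal plus charge, and N8 is the terminal atom with the formal minus charge. A cyano group stands on the same benzene ring, meta to the azide. The other partner is `COC(=O)C[C:4]#[CH:7]`, a methyl ester with a methylene group between the carbonyl carbon and the alkyne. C4 is the inner alkyne carbon, joined to that methylene group, and C7 is the terminal carbon, which bears a hydrogen.

The reaction as drawn is `N#Cc1cccc([N:2]=[N+:9]=[N-:8])c1.COC(=O)C[C:4]#[CH:7]>>COC(=O)C[c:4]1[n:8][n:9][n:2](-c2cccc(C#N)c2)[cH:7]1`. The step drawn here, read from left to right, is a 1,3-dipolar cycloaddition of an azide to an alkyne.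

The product holds a five-membered ring made of three nitrogens and two carbons. Reading the labels across the arrow, N2 ends up bonded to C7 and N8 to C4, so two bonds form: N2-C7 and N8-C4. The bonds N9-N8 and C7-C4 also matter: each stands in the reactants and in the ring. In the drawing, the ring carries the aryl group on N2 and the ester side chain on C4, while C7 keeps its hydrogen. The formal charges on N9 and N8 are gone in the product as drawn.

Time to walk the path. The level is B3LYP-D3(BJ)/def2-SVP in the gas phase, the energies are given in electronic energy and a barrier is counted from the complex of the two partners, unless something else is named. Bond orders are Wiberg bond orders in the IAO basis and charges are IAO charges.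

The atoms to watch are the pairs N2 and C7, N8 and C4. Once 1% of the stretch of the path in which the bonds change lies behind, the electronic energy at B3LYP-D3(BJ)/def2-SVP in the gas phase has come to 13.6 kcal/mol above the complex of the two partners; N2-C7 measures 2.48 Å (bond order 0.07), N8-C4 measures 2.56 Å (0.06).

Where does the transition state lie? The transition state lies at 31% of the stretch of the path in which the bonds change.

How high is the climb to it? The climb comes out as a barrier of 19.2 kcal/mol at B3LYP-D3(BJ)/def2-SVP in the gas phase, in electronic energy, above the complex of the two partners, with a barrier of 23.4 kcal/mol at ωB97M-V/def2-TZVP//B3LYP-D3(BJ)/def2-SVP in the gas phase, in electronic energy, above the complex of the two partners beside it.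

Is this transition state early or late? At the transition state the two forming bonds stand, on average, at 22% of their change in bond order; under 40% counts as early and over 60% as late, so it is early; the per cent of the stretch measures something else, the place on the way. Along the path the bonds change in one stage.

What do N2-C7 and N8-C4 look like near the close of the stretch? Once 96% of the stretch of the path in which the bonds change lies behind, the electronic energy at B3LYP-D3(BJ)/def2-SVP in the gas phase has come to 39.2 kcal/mol below the complex of the two partners; N2-C7 measures 1.50 Å (bond order 1.13), N8-C4 measures 1.40 Å (1.23).

At 96% of that stretch the path is not yet at its end: the energy there lies 27.7 kcal/mol above the minimum at the product end of the path. The calculation gives a -66.9 kcal/mol reaction energy at B3LYP-D3(BJ)/def2-SVP in the gas phase, in electronic energy, between the minima at the two ends of the path.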